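When `C[CH:9]=[N+:7]=[N-:8]` adds to `C[Si](C)(C)CC[C:2]#[CH:4]`, does C9 bond to the chain-bearing carbon C2 or to the terminal carbon C4?

In the first molecule C9 bears a methyl group and a hydrogen and is doubly bonded to N7, and N7 is doubly bonded to N8; N7 carries the formal positive charge and N8 the formal negative one. C9 and N8 are the two ends of this unit. In the second molecule C2 and C4 share the triple bond, C4 carries a hydrogen, and C2 carries a two-carbon chain ending in a trimethylsilyl group. The ends of one unit can meet the ends of the other in two ways, and each way makes two new bonds.

One way is `C[CH:9]=[N+:7]=[N-:8].C[Si](C)(C)CC[C:2]#[CH:4]>>C[Si](C)(C)CC[C:2]1=[CH:4][C@H:9](C)[N:7]=[N:8]1`. Here C9-C4 forms and N8-C2 forms, and the carbon with the chain ends up bonded to nitrogen: this is the substituted carbon at nitrogen path. The other way is `C[CH:9]=[N+:7]=[N-:8].C[Si](C)(C)CC[C:2]#[CH:4]>>C[Si](C)(C)CC[C:2]1=[CH:4][N:8]=[N:7][C@H:9]1C`. Here C9-C2 forms and N8-C4 forms, and the carbon with the chain ends up bonded to carbon: this is the substituted carbon at carbon path. Both products hold a five-membered ring of C9, N7, N8, C2 and C4, and in both C9-N7 drops to a single bond and C2-C4 to a double bond.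

Three things are open. How far apart are the atoms of the new bonds at each transition state? How high is each barrier? And in what do the two transition states differ?

One convention comes in here: by bond order is meant the Wiberg bond order in the IAO basis, by charge the IAO charge, at B3LYP-D3(BJ)/def2-SVP. At each transition state the reacting atoms form a ring of five atoms. One saddle point has 2.25 Å for C9-C4 and 2.39 Å for N8-C2 at the transition state of the substituted carbon at nitrogen path. The other has 2.27 Å for C9-C2 and 2.32 Å for N8-C4 at the transition state of the substituted carbon at carbon path. As for the position along the path, the transition state is early in both paths.

Next come the heights. For the energies, the level is ωB97M-V/def2-TZVP//B3LYP-D3(BJ)/def2-SVP in the gas phase, the energies are given in electronic energy and a barrier is counted from the separated molecules, unless something else is named. Put side by side, from the substituted carbon at carbon path to the substituted carbon at nitrogen path the barrier in electronic energy above the separated molecules at ωB97M-V/def2-TZVP//B3LYP-D3(BJ)/def2-SVP in the gas phase goes down by 1.4 kcal/mol, from 15.8 kcal/mol to 14.4 kcal/mol. On this basis, the substituted carbon at nitrogen path is favoured over the substituted carbon at carbon path, of the paths computed.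

The products come next. The reaction energy in electronic energy between the separate, relaxed molecules of the two sides at ωB97M-V/def2-TZVP//B3LYP-D3(BJ)/def2-SVP in the gas phase on the substituted carbon at carbon path, -59.5 kcal/mol, and that on the substituted carbon at nitrogen path, -60.0 kcal/mol, are about the same.

Now the transition states themselves, one atom at a time. What charge does C9 carry in each? The charge on C9 at the transition state of the substituted carbon at carbon path, -0.13 e, and that at the transition state of the substituted carbon at nitrogen path, -0.12 e, are about the same. And N8, the nitrogen end of the new bonds? The charge on N8 at the transition state of the substituted carbon at carbon path, -0.10 e, is more positive than that at the transition state of the substituted carbon at nitrogen path, -0.13 e. Then the two carbons of the triple bond. The calculation has -0.26 e on C4 at the transition state of the substituted carbon at nitrogen path and -0.06 e on C2. The same two atoms carry -0.27 e on C4 at the transition state of the substituted carbon at carbon path and -0.06 e on C2.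

One last pair of barriers comes from the method used for the geometries: the barrier in electronic energy above the separated molecules at B3LYP-D3(BJ)/def2-SVP in the gas phase on the substituted carbon at carbon path, 12.8 kcal/mol, is higher than that on the substituted carbon at nitrogen path, 10.5 kcal/mol.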